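In `CO[C@@]1(C)C[C@:7]2(C)[N:1]=[CH:8][C@H:4]1[N:3]=[N:9]2`, C7 carries a methyl group and is bound to N1, to N9 and to a methylene carbon. C4 carries a hydrogen and is bound to C8, to N3 and to the ring carbon that bears the methoxy group and a second methyl group. Three bridges join C4 and C7. N3 and N9 form one of them, held by a double bond. N1 and C8 form another, also held by a double bond. The methylene carbon and the methoxy-bearing carbon form the third.

Which bonds have to change? C7-N9 and N3-C4 break, and the two nitrogens of the first bridge leave as dinitrogen. N9-N3 rises to a triple bond. C7-N1 rises to a double bond, C4-C8 rises to a double bond, and C8-N1 drops to a single bond. The organic product `CO[C@]1(C)C=CN=C(C)C1` is a six-membered ring.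

What should happen, judging from the structures alone? The forecaster reasoned that the step would be a retro-cycloaddition through a single transition state. It reasoned that the release of dinitrogen would make the step strongly downhill, so the transition state should come early. The forecaster thought the two breaking bonds would differ. It argued that a carbon centre at C7 would be stabilised by the neighbouring nitrogen lone pair. It expected C7-N9 to lengthen ahead of N3-C4, and it pictured a path with a single stage all the same. The forecaster judged such a loss of dinitrogen to be facile and guessed a figure for the barrier from that.

How many stages does the path have? Barriers are counted from the minimum at the reactant end of the path; unless something else is named they are given in electronic energy, in the gas phase, at B3LYP-D3(BJ)/def2-SVP. By bond order is meant the Wiberg bond order in the IAO basis, by charge the IAO charge. The blind forecast that the path would run in one stage holds: the path has a single stage.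

Where on the path does the saddle point lie? The transition state comes at 26% of the stretch of the path in which the bonds change. On the position of the saddle point, the blind forecast that the transition state would be early holds: judged by how far the bond changes have come, the transition state is early.

How high is that saddle point? The calculation gives a barrier of 6.8 kcal/mol in electronic energy above the minimum at the reactant end of the path at B3LYP-D3(BJ)/def2-SVP in the gas phase. Beside that value stands a barrier of 10.1 kcal/mol in electronic energy above the minimum at the reactant end of the path at ωB97M-V/def2-TZVP//B3LYP-D3(BJ)/def2-SVP in the gas phase. The blind forecast of 27.0 kcal/mol for the barrier in electronic energy above the minimum at the reactant end of the path at B3LYP-D3(BJ)/def2-SVP in the gas phase was 20.2 kcal/mol too high.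

Do C7-N9 and N3-C4 break one after the other? N3-C4 and C7-N9 are about equally far along at the transition state. The midpoints of the two changes come next: C7-N9 is half changed at 34% of the stretch of the path in which the bonds change, and N3-C4 is half changed at 33% of that stretch. For the sequence of the two breaks, the blind forecast that C7-N9 would change before N3-C4 along the path does not hold: along the path N3-C4 and C7-N9 change together.

What remains of the two breaking bonds on the far side of the saddle point? Beyond it, 48% into the stretch of the path in which the bonds change, the electronic energy at B3LYP-D3(BJ)/def2-SVP in the gas phase stands at 0.0 kcal/mol above the minimum at the reactant end of the path; C7-N9 is 2.03 Å long (bond order 0.28), N3-C4 is 2.06 Å long (0.28).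

The last place to look at the departing nitrogen bridge is close to the product end of the stretch. There, 96% into that stretch the energy stands at -20.9 kcal/mol; C7-N9 is 2.47 Å long (bond order 0.05), N3-C4 is 2.50 Å long (0.06).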